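`c1(c[n+](cc(Cl)[c:7]1[NH:4][C:6](=[O:2])[c:1]1c(nn2c(ccc[c:5]21)OC)C(F)(F)F)[O-])Cl`

A fused aromatic core sits on C6 and a chlorinated pyridine oxide ring sits on N4: `c1(c[n+](cc(Cl)[c:7]1[NH:4][C:6](=[O:2])[c:1]1c(nn2c(ccc[c:5]21)OC)C(F)(F)F)[O-])Cl`. The step is a turn about the carbon-nitrogen bond of an N-aryl amide. C6 also holds O2, and N4 also holds H4, which makes C6-N4 the axis, with an aromatic carbon at each end. The core reaches C6 through C1 and carries a trifluoromethyl group on the carbon beside C1, plus a methoxy group on its other ring. The oxide ring meets N4 through C7, with a chlorine on each carbon beside C7. The source of both geometries and energies is a neural network potential, OrbMol v2. My questions from the drawing: which groups swap sides across the carbonyl? What path do they take? What happens to the axis bond and to the three bonds around N4? Do the rings stay put while the amide turns? And how tall is the barrier?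

Sides first. C7 and H4 trade places: C7 is on the side of O2 in the first minimum, H4 in the second minimum. The torsion angle O2-C6-N4-H4 reads 53° at the saddle point, against about 150° in the first minimum and about 10° in the second minimum. The torsion angle O2-C6-N4-C7 goes from about 5° through -79° at the saddle to about -170°. At the saddle point C7 and H4 straddle the carbonyl plane and lean toward O2.

Now the bonds and N4. C6-N4 goes from 1.40 Å in the first minimum to 1.46 Å in the transition structure and to 1.39 Å in the second minimum. The total of the bond angles around N4 reads about 345° at the saddle point, against 352° in the first minimum and 360° in the second minimum. C6-O2 runs from 1.21 Å in the first minimum to 1.20 Å at the saddle point and to 1.21 Å in the second minimum. C6-C1 runs from 1.47 Å in the first minimum to 1.45 Å at the saddle and to 1.48 Å in the second minimum.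

On to the rings. A turn about C1-C6 comes with the motion. The departure from flat about C1-C6 runs from about 30° in the first minimum to about 0° in the transition state and to about 45° in the second minimum. The group joined through N4-C7 turns as well.

A note on the numbers before I use them. OrbMol v2 mimics ωB97M-V with def2-TZVPD. Energies next, the last item on my list. The scale is gas-phase electronic energy, from the starting form. The turn costs a barrier of 10.0 kcal/mol. The barrier belongs to a single initial conformer. The end lies at 0.1 kcal/mol against the start, which counts as level. Just one of the two ways over the top was calculated.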